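`O=[C:1]=[CH:8]Br.CC(C)[CH:9]=[O:2]`

Bromine and one hydrogen sit on C8, one hydrogen and an isopropyl group sit on C9, and C1 carries a terminal oxygen through a double bond. These are the groups at the reacting atoms of the reaction as drawn: `O=[C:1]=[CH:8]Br.CC(C)[CH:9]=[O:2]>>CC(C)[C@H:9]1[C@@H:8](Br)[C:1](=O)[O:2]1`.

As drawn, from left to right, this step is a [2+2] cycloaddition of a ketene with a carbonyl compound to a beta-lactone.

What are the two molecules? The ketene `O=[C:1]=[CH:8]Br` is bromoketene. Its three heavy atoms in the chain are the terminal oxygen, C1 and C8, joined by two consecutive double bonds. C1 bears nothing beyond those two double bonds, while C8 bears the bromine and the hydrogen. The aldehyde `CC(C)[CH:9]=[O:2]` has a double bond between C9 and O2. C9 also bears a hydrogen and the central carbon of the isopropyl group, which in turn carries two methyl groups. Neither molecule contains a ring, and neither carries a formal charge.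

Which bonds change? Two new bonds join the molecules. C8-C9 forms between the bromine-bearing carbon of the ketene and the aldehyde carbon. C1-O2 forms between the central carbon of the ketene and the aldehyde oxygen. Within the ketene, C8-C1 drops to a single bond. Within the aldehyde, C9-O2 drops to a single bond. No atom leaves either molecule, and the double bond from C1 to its terminal oxygen is drawn on both sides of the arrow.

What is new in the product `CC(C)[C@@H:9]1[O:2][C:1](=O)[C@@H:8]1Br`? It has a four-membered ring made of C1, C8, C9 and O2. C1 is now the carbonyl carbon of a cyclic ester, bonded to the ring oxygen O2. C8 and C9 are new stereocentres, each drawn with a defined configuration.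

Counted from the separated molecules; in this class two molecules meet at the saddle point; all at B3LYP-D3(BJ)/def2-SVP, geometries and harmonic frequencies too, as ideal gases at 298.15 K and 1 atm each. Added here are the changes in zero-point energy and thermal enthalpy and the entropy term, which is minus the temperature times the change in entropy. This reaction's barrier: 20.3 kcal/mol in electronic energy, 34.8 kcal/mol in free energy; the correction is +14.5 kcal/mol. By itself the entropy term is +13.5 kcal/mol: two molecules that moved freely are one unit at the saddle point, and that motion is now vibration. 380 reactions counted for the class: a median correction of +14.2 kcal/mol, four in five between +13.6 kcal/mol and +15.1 kcal/mol; here it lies inside that range. Adding 14.2 kcal/mol to the electronic barrier of each of these reactions gave the one in free energy to within 0.9 kcal/mol in at least four cases in five: the margin to keep. Here: 34.5 kcal/mol by the sum, 34.8 kcal/mol by the calculation: 0.3 kcal/mol apart, inside the margin.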